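Groups first, as drawn in `O=[N+]([O-])c1cccc(-[c:4]2[n:8][n:9][n:5](-c3ccccc3)[n:7]2)c1>>O=[N+]([O-])c1cccc([C:4]#[N+:7][N-:5]c2ccccc2)c1.[N:8]#[N:9]`: C4 carries a nitrophenyl group, with the nitro group meta to the link to C4, and N5 carries a plain phenyl group. As drawn, from left to right, this step is a loss of dinitrogen from a 2,5-disubstituted tetrazole to a nitrile imine.

Note to self on the reactant: it has one five-membered ring of one carbon and four nitrogens, running C4, N8, N9, N5, N7 and back to C4. Substituents stand on just two ring atoms, C4 and N5, and these two are not neighbours: N7 lies between them on one side, the pair N8 and N9 on the other. N7, N8 and N9 carry no substituent and no hydrogen. The ring has no formal charges; the nitro group has the only ones in the reactant, and it is the same on both sides of the arrow.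

Now the changes. Two ring bonds break: C4-N8 and N5-N9. Those two bonds flank the pair N8 and N9, so that pair leaves the ring as one unit, and N9-N8 is the triple bond of free dinitrogen. Every pair of atoms bonded in the products was already bonded in the ring, so no bond forms between atoms that were apart. The other product is an open chain of C4, N7 and N5, with the nitrophenyl group on the carbon end and the phenyl group on the nitrogen end. C4-N7 is a triple bond there, N7 stays bonded to N5, N7 bears a formal plus charge and N5 a formal minus charge.

The geometries come from B3LYP-D3(BJ)/def2-SVP; the barriers, electronic energies in the gas phase, count from the reactant at its lowest located minimum. +0.2 kcal/mol: by so much this step's barrier moves from B3LYP/def2-SVP, 39.5 kcal/mol, to B3LYP-D3(BJ)/def2-SVP, 39.7 kcal/mol. That move has a median of 0.0 kcal/mol in its class (125 steps computed alike) and runs from -0.5 kcal/mol to +0.2 kcal/mol in eight of ten: this step lies at the upper edge of that span. A small median move, 0.0 kcal/mol: on a next step of this class computed alike allow for 0.5 kcal/mol around the barrier at B3LYP/def2-SVP with the median added: so near the sum came to the barrier at B3LYP-D3(BJ)/def2-SVP in eight of ten or more of these steps. For this step the sum is 39.5 kcal/mol and the barrier at B3LYP-D3(BJ)/def2-SVP 39.7 kcal/mol: 0.2 kcal/mol apart, within the allowance.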